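Let's start with what is on the board: `c1ccc([N+:9](=[CH2:7])[O-:4])cc1.C1CC1[C:1]#[CH:5]>>c1ccc([N:9]2[CH2:7][C:1](C3CC3)=[CH:5][O:4]2)cc1`. On the left, N9 carries a phenyl group, the oxygen O4 and the methylene end C7; N9 has the formal positive charge and O4 the formal negative one. On the alkyne, C1 carries a cyclopropyl group and C5 carries one hydrogen. On the right the formal charges are gone and a five-membered ring stands, with N9, C7, C1, C5 and O4 in it, the phenyl group still on N9 and the cyclopropyl group still on C1. Two bonds form, C7-C1 and O4-C5. C7-N9 drops to a single bond, and C1-C5 is drawn triple on the left and double on the right. The step drawn here, read from left to right, is a 1,3-dipolar cycloaddition of a nitrone to an alkyne.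

The saddle point and the minima on both sides come from an optimisation at B3LYP-D3(BJ)/def2-SVP, and at the saddle point the reacting atoms form a ring of five atoms. Every other level we take up is a single point on those structures. The setting, unless another is named: electronic energy, B3LYP-D3(BJ)/def2-SVP, the gas phase, with a barrier measured from the separated molecules. For this step the calculation finds a 7.1 kcal/mol barrier in electronic energy above the separated molecules at B3LYP-D3(BJ)/def2-SVP in the gas phase. What becomes of that number when we leave the structures alone and change the level? And what becomes of the reaction energy?

We take one change at a time, and we begin by holding the functional of the geometry's level and changing the basis set. That single point gives an 11.4 kcal/mol barrier in electronic energy above the separated molecules at B3LYP-D3(BJ)/def2-TZVP//B3LYP-D3(BJ)/def2-SVP in the gas phase. Now we keep that basis set and change the functional. Here we arrive at a 12.1 kcal/mol barrier in electronic energy above the separated molecules at ωB97M-V/def2-TZVP//B3LYP-D3(BJ)/def2-SVP in the gas phase. Then we return to the basis set of the geometry and take up a third functional. This single point returns a 9.8 kcal/mol barrier in electronic energy above the separated molecules at ωB97X-D/def2-SVP//B3LYP-D3(BJ)/def2-SVP in the gas phase.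

Now the other end of the path, where the ring stands closed. How far apart do the two sides lie, level by level? We write down a -53.2 kcal/mol reaction energy in electronic energy between the separate, relaxed molecules of the two sides at B3LYP-D3(BJ)/def2-SVP in the gas phase. Beside it goes a -44.8 kcal/mol reaction energy in electronic energy between the separate, relaxed molecules of the two sides at B3LYP-D3(BJ)/def2-TZVP//B3LYP-D3(BJ)/def2-SVP in the gas phase. The next entry on the board is a -51.9 kcal/mol reaction energy in electronic energy between the separate, relaxed molecules of the two sides at ωB97M-V/def2-TZVP//B3LYP-D3(BJ)/def2-SVP in the gas phase. The last entry is a -58.8 kcal/mol reaction energy in electronic energy between the separate, relaxed molecules of the two sides at ωB97X-D/def2-SVP//B3LYP-D3(BJ)/def2-SVP in the gas phase.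

Back to the barrier, and to the distance of each single point from the geometry's own level, in the same order as before. In electronic energy in the gas phase, the change from B3LYP-D3(BJ)/def2-SVP to B3LYP-D3(BJ)/def2-TZVP//B3LYP-D3(BJ)/def2-SVP raises the barrier, counted from the separated molecules, by 4.3 kcal/mol. For the next level, in electronic energy in the gas phase, the change from B3LYP-D3(BJ)/def2-SVP to ωB97M-V/def2-TZVP//B3LYP-D3(BJ)/def2-SVP raises the barrier, counted from the separated molecules, by 5.0 kcal/mol. And for the third, in electronic energy in the gas phase, the change from B3LYP-D3(BJ)/def2-SVP to ωB97X-D/def2-SVP//B3LYP-D3(BJ)/def2-SVP raises the barrier, counted from the separated molecules, by 2.7 kcal/mol.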